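`CC(C)/[CH:1]=[S+:2]/[O-:9].c1ccc([C:3]#[CH:5])nc1`

Five atoms make up the ring in which the bonds change: C1, S2 and O9 on one side, C3 and C5 on the other. As drawn, the reaction is `CC(C)/[CH:1]=[S+:2]/[O-:9].c1ccc([C:3]#[CH:5])nc1>>CC(C)[C@H:1]1[S:2][O:9][C:3](c2ccccn2)=[CH:5]1`. The step drawn here, read from left to right, is a 1,3-dipolar cycloaddition of a sulfine (a thiocarbonyl oxide) to an alkyne.

The sulfine, `CC(C)/[CH:1]=[S+:2]/[O-:9]`, has C1 carrying an isopropyl group and one hydrogen, joined by a double bond to S2. S2 bears a formal positive charge, and O9, attached to S2, bears a formal negative one. The alkyne, `[CH:5]#[C:3]c1ccccn1`, is terminal: C5 carries the hydrogen, and C3 carries the pyridine ring at the carbon next to the ring nitrogen. Reading across the arrow, two bonds form, C1-C5 and O9-C3. C1-S2 drops to a single bond, and C5-C3 goes from a triple to a double bond. The drawn product, `CC(C)[C@@H:1]1[CH:5]=[C:3](c2ccccn2)[O:9][S:2]1`, is a five-membered ring of C1, S2, O9, C3 and C5, with its double bond between C3 and C5. C1 is a stereocentre there, still bearing the isopropyl group, and the pyridine ring stands on C3, next to O9. Neither S2 nor O9 carries a formal charge in this structure.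

Three questions are open. Where along the path does the transition state lie? How high is it? And do C1-C5 and O9-C3 form together, or one after the other?

The terms need fixing before the path is followed. Barriers are counted from the complex of the two partners; unless something else is named they are given in electronic energy, in the gas phase, at B3LYP-D3(BJ)/def2-SVP. By bond order is meant the Wiberg bond order in the IAO basis, by charge the IAO charge.

The two gaps to watch are those between the atoms of the new bonds, C1-C5 and O9-C3. 4% into the stretch of the path in which the bonds change, the electronic energy at B3LYP-D3(BJ)/def2-SVP in the gas phase stands at 13.0 kcal/mol above the complex of the two partners; C1-C5 is 2.52 Å long (bond order 0.08), O9-C3 is 2.71 Å long (0.05).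

The next thing to locate is the saddle point on this stretch. The transition state lies at 31% of the stretch of the path in which the bonds change. Judged by how far the bond changes have come, the transition state is early. For its height, the calculation gives a barrier in electronic energy above the complex of the two partners at B3LYP-D3(BJ)/def2-SVP in the gas phase that comes to 19.2 kcal/mol; beside it stands a barrier in electronic energy above the complex of the two partners at ωB97M-V/def2-TZVP//B3LYP-D3(BJ)/def2-SVP in the gas phase that comes to 26.9 kcal/mol.

The two new bonds can now be compared with each other. Which of them has come further at the saddle point? C1-C5 is further along than O9-C3 at the transition state. And how many stages does the path hold? Along the path the bonds change in one stage. Along the path O9-C3 lags behind C1-C5. Each bond has its own mark on the stretch: C1-C5 is half changed at 36% of the stretch of the path in which the bonds change, and O9-C3 is half changed at 65% of that stretch.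

The same pair of bonds deserves one more look, beyond the saddle point and towards the close of the stretch. 98% into the stretch of the path in which the bonds change, the electronic energy at B3LYP-D3(BJ)/def2-SVP in the gas phase stands at 35.1 kcal/mol below the complex of the two partners; C1-C5 is 1.55 Å long (bond order 0.99), O9-C3 is 1.46 Å long (0.96). The point at 98% of that stretch is not the path's end: its energy stands 25.7 kcal/mol above the minimum at the product end of the path. The step as a whole carries a reaction energy of -60.8 kcal/mol in electronic energy between the minima at the two ends of the path at B3LYP-D3(BJ)/def2-SVP in the gas phase. The def2-SVP basis is too small for the bonds of oxidised sulfur. B3LYP-D3(BJ)/def2-SVP puts this step's reaction energy too low: on the same geometries ωB97M-V/def2-TZVP gives -50.6 kcal/mol.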